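`CS/[CH:9]=[CH:2]/[CH:6]=[CH2:4].COC[CH:3]=[O:8]`

Bonds to make and break, by label: C9-C3 forms, joining the sulfur-bearing end of the diene to the aldehyde carbon, and C4-O8 forms, joining the diene's methylene end to the aldehyde oxygen. Those are the two new bonds, and no bond breaks outright. C3-O8 drops to a single bond. C9-C2 drops to a single bond. C6-C4 drops to a single bond. C2-C6 rises to a double bond. Whole reaction, labelled: `CS/[CH:9]=[CH:2]/[CH:6]=[CH2:4].COC[CH:3]=[O:8]>>COC[C@H:3]1[C@@H:9](SC)[CH:2]=[CH:6][CH2:4][O:8]1`.

Now the molecules. The diene is `CS/[CH:9]=[CH:2]/[CH:6]=[CH2:4]`, an open chain of four carbons in the row C9, C2, C6, C4. One double bond joins C9 and C2, another joins C6 and C4, and a single bond links C2 and C6. C9 carries a methylthio group, attached through sulfur, plus one hydrogen. C2 and C6 carry one hydrogen each, and C4 is a plain methylene end. The other partner is `COC[CH:3]=[O:8]`, methoxyacetaldehyde. C3 is its aldehyde carbon and O8 its carbonyl oxygen, and C3 carries one hydrogen and a methoxymethyl group. At the transition state the reacting atoms form a ring of six atoms, and the approach is endo.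

The product is `COC[C@H:3]1[C@@H:9](SC)[CH:2]=[CH:6][CH2:4][O:8]1`, a six-membered ring with one oxygen in it. Going round: O8, C3, C9, C2, C6, C4, and back to O8. The methoxymethyl group ends up on C3, a ring carbon bonded to O8. The methylthio group ends up on C9, the neighbouring ring carbon, so the two groups stand on adjacent ring atoms. C4 is now a ring methylene bonded to O8. The bonds to sulfur and to the methoxy oxygen are untouched as drawn, and C3 and C9 are the two stereocentres of the product.

33 reactions that we have computed ourselves make up a card of this reaction's class: each, as drawn, a hetero-Diels-Alder reaction of a diene with a heterodienophile, each with a path that joins its two ends; all of them are computed here along the path that takes the endo approach, and pair butadiene or a 1-substituted open-chain diene with an aliphatic aldehyde. A barrier counts from the separated molecules; all energies are electronic, at ωB97M-V/def2-TZVP//B3LYP-D3(BJ)/def2-SVP in the gas phase. Eight of ten barriers of the card lie between 22.6 kcal/mol and 29.4 kcal/mol; the median is 26.2 kcal/mol. As an estimate for a member left out, the median of the others has a mean absolute error of 2.4 kcal/mol; for 55% of the members it lies within two kcal/mol. The card's estimate for this reaction, made without it, comes to 26.4 kcal/mol. Computed for this reaction itself, the barrier is 25.0 kcal/mol. This barrier lies inside the span in which eight of ten of the card's barriers lie. The estimate missed by 1.4 kcal/mol, too high; that is smaller than the card's mean error of 2.4 kcal/mol. At the saddle point, for C9-C3 eight of ten of the card's reactions have 1.99 Å to 2.15 Å, the card estimates 2.06 Å, and the calculation gives 2.08 Å; for C4-O8 eight of ten of the card's reactions have 1.87 Å to 2.05 Å, the card estimates 1.98 Å, and the calculation gives 1.96 Å. The saddle point is central, judged by how far the bond changes have come.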